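`C[C:4]1=[CH:2][CH:9]=[CH:6][C@:8]1(C)[CH:5]=O`

C5-C6 forms. C5-C8 breaks. On the board we draw the step as `C[C:4]1=[CH:2][CH:9]=[CH:6][C@:8]1(C)[CH:5]=O>>C[C:4]1=[C:8](C)[C@@H:6]([CH:5]=O)[CH:9]=[CH:2]1`. Let us walk round the ring. It has five carbons on both sides of the arrow. On the left, C8 carries a methyl group and the formyl group, whose carbon is C5, and C4 carries the other methyl group. The ring double bonds are C2-C4 and C6-C9. On the right, C6 keeps its hydrogen and carries the formyl group, while C8 keeps its methyl group. C6 and C8 are neighbours in the ring, so the formyl group moves to the adjacent ring atom. C8-C4 rises to a double bond, and C9-C2 rises to a double bond. C6-C9 drops to a single bond, and C2-C4 drops to a single bond.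

The step drawn here, read from left to right, is a [1,5]-sigmatropic shift of an acyl group around a cyclopentadiene ring.

Now we put our questions on the board. How high is the saddle point that links these two structures? From which point do we count it? And what happens to the figure when we change the method?

Our convention needs saying here: energies are given in electronic energy at ωB97M-V/def2-TZVP//B3LYP-D3(BJ)/def2-SVP in the gas phase, unless something else is named, and a barrier is counted from the reactant at its lowest located minimum. The climb from the left-hand structure to the saddle point comes out as a barrier in electronic energy above the reactant at its lowest located minimum at ωB97M-V/def2-TZVP//B3LYP-D3(BJ)/def2-SVP in the gas phase that comes to 15.6 kcal/mol.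

Now the starting point. We have one molecule going in and one coming out. The zero we can take is the minimum at the reactant end of the path, and from there the calculation has a barrier in electronic energy above the minimum at the reactant end of the path at ωB97M-V/def2-TZVP//B3LYP-D3(BJ)/def2-SVP in the gas phase that comes to 15.6 kcal/mol.

Next we turn to the level of theory. With the saddle point and the minima on both sides kept as optimised at B3LYP-D3(BJ)/def2-SVP, the barrier in electronic energy above the reactant at its lowest located minimum in the gas phase comes to 14.7 kcal/mol at B3LYP-D3(BJ)/def2-SVP, 14.4 kcal/mol at M06-2X/6-311+G(d,p), 12.0 kcal/mol at PBE0-D3(BJ)/def2-SVP, 14.9 kcal/mol at ωB97X-D/def2-TZVP and 15.6 kcal/mol at ωB97M-V/def2-TZVP. We write the shifts beside that line, one at a time. Set against B3LYP-D3(BJ)/def2-SVP, M06-2X/6-311+G(d,p)//B3LYP-D3(BJ)/def2-SVP moves the barrier, counted from the reactant at its lowest located minimum, by 0.3 kcal/mol, which counts as about the same, both in electronic energy in the gas phase. On the line below, set against B3LYP-D3(BJ)/def2-SVP, ωB97X-D/def2-TZVP//B3LYP-D3(BJ)/def2-SVP moves the barrier, counted from the reactant at its lowest located minimum, by 0.3 kcal/mol, which counts as about the same, both in electronic energy in the gas phase. On the third line, set against B3LYP-D3(BJ)/def2-SVP, PBE0-D3(BJ)/def2-SVP//B3LYP-D3(BJ)/def2-SVP lowers the barrier, counted from the reactant at its lowest located minimum, by 2.7 kcal/mol, both in electronic energy in the gas phase.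

Where does the step lead? We arrive at `C[C:4]1=[C:8](C)[C@@H:6]([CH:5]=O)[CH:9]=[CH:2]1`, with the formyl group on C6. The step has a reaction energy in electronic energy between the minima at the two ends of the path at B3LYP-D3(BJ)/def2-SVP in the gas phase that comes to -0.3 kcal/mol. It also has a reaction energy in electronic energy between the minima at the two ends of the path at ωB97M-V/def2-TZVP//B3LYP-D3(BJ)/def2-SVP in the gas phase that comes to -0.2 kcal/mol.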